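`CC(C)(C)/[CH:5]=[CH:9]/C(=[OH+])[C:1](C)=[CH2:8]`

The bond to be made is C8-C5, and the two carbon-carbon bonds to be cut down from double to single are C8-C1 and C9-C5: keep those three labels in view as you read the reaction, `CC(C)(C)/[CH:5]=[CH:9]/C(=[OH+])[C:1](C)=[CH2:8]>>CC(C)(C)[C@H:5]1[CH2:8][C+:1](C)C(O)=[CH:9]1`. The step drawn here, read from left to right, is a Nazarov cyclisation.

What is the reactant? Look at the middle of the chain and you find a carbon double-bonded to an oxygen, and that oxygen bears a hydrogen and the formal positive charge: this is a ketone protonated on its oxygen. What stands on either side of the oxygen-bearing carbon? On one side you have C9, which carries one hydrogen and is double-bonded to C5. C5 carries one hydrogen and a tert-butyl group, and this double bond is drawn trans, with the tert-butyl group and the oxygen-bearing carbon on opposite sides. On the other side you have C1, which carries a methyl group and is double-bonded to C8, a terminal methylene carbon.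

Now trace the skeleton: C5, C9, the oxygen-bearing carbon, C1 and C8 make a row of five carbons, with C5 and C8 at its two ends and no bond between them in the reactant.

What is new in the product? You now have a five-membered carbon ring, closed by C8-C5. C5 is a stereocentre that keeps its hydrogen and its tert-butyl group, and C8 is a ring methylene. C1 bears the methyl group and the formal positive charge, while the oxygen is a neutral hydroxyl group on a carbon double-bonded to C9.

Both barriers are electronic energies in the gas phase, counted from the reactant at its lowest located minimum, on geometries from B3LYP-D3(BJ)/def2-SVP. From B3LYP-D3(BJ)/def2-SVP to B3LYP-D3(BJ)/def2-TZVP this step's barrier goes from 17.2 kcal/mol to 17.3 kcal/mol: by +0.1 kcal/mol. The 130 steps of its class computed alike show -0.4 kcal/mol in the median for that change, eight of ten between -1.5 kcal/mol and +0.2 kcal/mol: this step lies inside that span. The class's median move, -0.4 kcal/mol, is small: what counts on a next step of this class computed alike is the allowance: the barrier at B3LYP-D3(BJ)/def2-SVP with the median added came within 1.1 kcal/mol of the barrier at B3LYP-D3(BJ)/def2-TZVP in eight of ten or more of these steps. On this step itself 17.2 kcal/mol with the median added gives 16.8 kcal/mol, 0.5 kcal/mol from the 17.3 kcal/mol at B3LYP-D3(BJ)/def2-TZVP: within that allowance; taken as it is, the barrier at B3LYP-D3(BJ)/def2-SVP misses that at B3LYP-D3(BJ)/def2-TZVP by 0.1 kcal/mol; this step is one of the 130 steps counted.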